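`COCc1cccc[c:2]1-[c:7]1[n:8][o:9][c:5](=O)[o:1]1>>COCc1cccc[c:2]1[N:8]=[C:7]=[O:1].O=[C:5]=[O:9]`

`O=[c:5]1[o:9][n:8][c:7](-[c:2]2ccccc2Br)[o:1]1>>O=[C:5]=[O:9].Brc1cccc[c:2]1[N:8]=[C:7]=[O:1]`

Taken from left to right as drawn, the one reaction is a loss of carbon dioxide from a dioxazolone to an isocyanate (the Lossen type) and so is the other.

The methoxymethyl member and the bromo member differ in a single group: methoxymethyl in the one, bromo in the other. Each left-hand side is one molecule, a benzene ring bonded to a five-membered dioxazolone ring. C2 is the benzene carbon that holds C7 of that ring. Within the ring, C7 is bonded to N8 and O1, O9 links N8 to C5, and C5 is bonded to O1 and bears a carbonyl oxygen. Each right-hand side is two molecules: an aryl isocyanate, with the chain N8, C7, O1 on C2, and carbon dioxide, built from C5, O9 and the carbonyl oxygen. In both members, C2-N8 forms. C2-C7 breaks, N8-O9 breaks and C5-O1 breaks. C7-O1 rises to a double bond, and O9-C5 rises to a double bond. The changed group stands on the benzene carbon next to C2, on each side of each reaction, and so sits next to an atom whose bonds change. On the left-hand side, the carbon that bears the group lies two bonds from C7. On the right-hand side, it lies two bonds from N8.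

One definition serves both members: right-hand side less left-hand side, taken between the separate, relaxed molecules of the two sides; the reaction energies compared are electronic ones, from the single level B3LYP-D3(BJ)/def2-SVP; lower means further towards the negative; at 1.0 kcal/mol or less apart, two reaction energies are too close to call; reactants and products keep their gas-phase structures, and the solvent model is applied to these in a single-point calculation. The methoxymethyl member has a reaction energy of -42.5 kcal/mol in the gas phase, the bromo member one of -46.3 kcal/mol: a difference of 3.8 kcal/mol, and the bromo member lies lower. In a conductor-like polarizable continuum model of toluene the reaction energy of the methoxymethyl member is -42.5 kcal/mol and that of the bromo member -45.3 kcal/mol; the difference comes to 2.8 kcal/mol, and the lower value belongs to the bromo member. The difference, the bromo member's reaction energy less the methoxymethyl member's, is what a formal exchange would cost or give: the bromo member's reaction forwards together with the methoxymethyl member's backwards. The methoxymethyl member's reaction energy shifts by 0.0 kcal/mol between the gas phase and the conductor-like model of toluene; the bromo member's shifts by +1.0 kcal/mol; the difference reads -3.8 kcal/mol in the gas phase and -2.8 kcal/mol in the conductor-like model of toluene and so changes by 1.0 kcal/mol. For this class the count runs over 269 pairs, which draw on 190 reactions: a pair's difference changes by a median of 0.1 kcal/mol, against 0.6 kcal/mol for a reaction energy alone, both as sizes; in eight pairs out of ten the change is 0.3 kcal/mol or less; a lower member can be named in the gas phase in 104 pairs: in the conductor-like model of toluene the same member is lower in 100, the other in none, and the call is too close in 4; that count includes this pair. If a further pair from the class is to be judged, the difference in the gas phase serves as the estimate in the conductor-like model of toluene, to within 0.3 kcal/mol eight times out of ten; in 100 of the 104 ranked pairs the lower member stays the same; one reaction energy alone shifts by 0.6 kcal/mol in the median, at least double the 0.1 kcal/mol of a difference; whether the continuum model is right in itself, these counts do not say. For this pair the rule is off by 1.0 kcal/mol, a miss outside the 0.3 kcal/mol that covers eight pairs in ten; the bromo member stays the lower member, in the gas phase and in the conductor-like model of toluene.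

How often such an estimate holds was counted on some computed cases of the class; for further cases it may hold less often.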